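`CC/[CH:1]=[N+:6](/C)[O-:7].FC[C:8]#[CH:2]`

The ring in which the bonds change holds five atoms, C1, N6 and O7 from one molecule and C8 and C2 from the other, as the reaction drawn here shows: `CC/[CH:1]=[N+:6](/C)[O-:7].FC[C:8]#[CH:2]>>CC[C@@H:1]1[N:6](C)[O:7][C:8](CF)=[CH:2]1`. As drawn, from left to right, this step is a 1,3-dipolar cycloaddition of a nitrone to an alkyne. C1 carries the ethyl group and N6 a methyl group, while C8 carries the fluoromethyl group and C2 a hydrogen. In the product C1-C2 and O7-C8 are new bonds, so the five atoms close into a ring. C1-N6 drops to a single bond. C2-C8, a triple bond on the left, is a double bond on the right. The formal charges on N6 and O7 are gone in the product, and C1 is now a stereocentre.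

How high does this saddle point stand above the two separated molecules? How much of the answer depends on the kind of energy quoted, how much on the level, and how much on the medium? Throughout what comes, the level is ωB97M-V/def2-TZVP//B3LYP-D3(BJ)/def2-SVP in the gas phase, the energies are given in electronic energy and a barrier is counted from the separated molecules, unless something else is named. On that footing the step has a 10.5 kcal/mol barrier at ωB97M-V/def2-TZVP//B3LYP-D3(BJ)/def2-SVP in the gas phase, in electronic energy, above the separated molecules.

The ladder of energies starts from this value. Its first rung carries the zero-point correction, with an 11.5 kcal/mol barrier at ωB97M-V/def2-TZVP//B3LYP-D3(BJ)/def2-SVP in the gas phase, in electronic energy with zero-point energy, above the separated molecules. Enthalpy comes next, with an 11.0 kcal/mol barrier at ωB97M-V/def2-TZVP//B3LYP-D3(BJ)/def2-SVP in the gas phase, in enthalpy, above the separated molecules. The rung of free energy brings a 23.8 kcal/mol barrier at ωB97M-V/def2-TZVP//B3LYP-D3(BJ)/def2-SVP in the gas phase, in free energy (harmonic, 1 atm), above the separated molecules. Put as a shift on the functional of the geometry, going from electronic energy to free energy (harmonic, 1 atm) at B3LYP-D3(BJ)/def2-SVP in the gas phase raises the barrier, counted from the separated molecules, by 13.3 kcal/mol. The treatment of the low modes then gives a 24.3 kcal/mol barrier at ωB97M-V/def2-TZVP//B3LYP-D3(BJ)/def2-SVP in the gas phase, in free energy (low modes after Grimme, 1 atm), above the separated molecules.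

One choice remains on this ladder. The standard state of a free energy names the reference to which each species is referred, and for dissolved molecules that reference is a fixed concentration in place of a fixed gas pressure. The same saddle point then carries a 21.9 kcal/mol barrier at ωB97M-V/def2-TZVP//B3LYP-D3(BJ)/def2-SVP in the gas phase, in free energy (harmonic, 1 M), above the separated molecules. With the low-mode treatment it carries a 22.4 kcal/mol barrier at ωB97M-V/def2-TZVP//B3LYP-D3(BJ)/def2-SVP in the gas phase, in free energy (low modes after Grimme, 1 M), above the separated molecules.

What happens when the geometries stay and the functional and basis set change? Keeping the structures of the saddle point and of the minima on both sides as B3LYP-D3(BJ)/def2-SVP gave them, the barrier in electronic energy above the separated molecules in the gas phase is 5.6 kcal/mol at B3LYP-D3(BJ)/def2-SVP, 4.1 kcal/mol at PBE0-D3(BJ)/def2-SVP, 8.3 kcal/mol at ωB97X-D/def2-SVP, 12.7 kcal/mol at ωB97X-D/def2-TZVP and 10.5 kcal/mol at ωB97M-V/def2-TZVP. Each of the other levels can also be set against the one that supplied the geometries. First, from B3LYP-D3(BJ)/def2-SVP to PBE0-D3(BJ)/def2-SVP//B3LYP-D3(BJ)/def2-SVP the barrier, counted from the separated molecules, falls by 1.5 kcal/mol; both barriers are in electronic energy in the gas phase. Next, from B3LYP-D3(BJ)/def2-SVP to ωB97X-D/def2-SVP//B3LYP-D3(BJ)/def2-SVP the barrier, counted from the separated molecules, rises by 2.7 kcal/mol; both barriers are in electronic energy in the gas phase. With the triple-zeta basis, from B3LYP-D3(BJ)/def2-SVP to ωB97X-D/def2-TZVP//B3LYP-D3(BJ)/def2-SVP the barrier, counted from the separated molecules, rises by 7.1 kcal/mol; both barriers are in electronic energy in the gas phase.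

The medium comes last, through two continuum models for each of two solvents. For the first solvent, going from the gas phase to a conductor-like polarizable continuum model of toluene at B3LYP-D3(BJ)/def2-SVP, in electronic energy, raises the barrier, counted from the separated molecules, by 2.1 kcal/mol. Its second model is the next entry: going from the gas phase to the SMD (solvation model based on density) continuum model of toluene at B3LYP-D3(BJ)/def2-SVP, in electronic energy, raises the barrier, counted from the separated molecules, by 1.7 kcal/mol. For the other solvent, going from the gas phase to a conductor-like polarizable continuum model of acetonitrile at B3LYP-D3(BJ)/def2-SVP, in electronic energy, raises the barrier, counted from the separated molecules, by 3.9 kcal/mol. The remaining model completes the set: going from the gas phase to the SMD (solvation model based on density) continuum model of acetonitrile at B3LYP-D3(BJ)/def2-SVP, in electronic energy, raises the barrier, counted from the separated molecules, by 3.0 kcal/mol.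

The path has a -43.1 kcal/mol reaction energy at B3LYP-D3(BJ)/def2-SVP in the gas phase, in electronic energy, between the minima at the two ends of the path. It also has a -45.2 kcal/mol reaction energy at ωB97M-V/def2-TZVP//B3LYP-D3(BJ)/def2-SVP in the gas phase, in electronic energy, between the minima at the two ends of the path.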